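The bonds to be made in `CC(=O)/[CH:6]=[S+:7]/[O-:4].COC(=O)[C:5]#[C:3]C(F)(F)F>>COC(=O)[C:5]1=[C:3](C(F)(F)F)[O:4][S:7][C@H:6]1C(C)=O` are C6-C5 and O4-C3, and none is drawn as breaking. As drawn, from left to right, this step is a 1,3-dipolar cycloaddition of a sulfine (a thiocarbonyl oxide) to an alkyne. This sulfine has two forms, and this step starts from the one with the larger group on carbon across from the oxygen; its barrier and reaction energy count from that form alone.

What can be read off the drawn structures? C6 carries the acetyl group and a hydrogen, and it is doubly bonded to S7, which carries O4. C5 carries the ester group, C3 carries the trifluoromethyl group, and the two share a triple bond. On the right, C6-S7 drops to a single bond and C5-C3 is a double bond. There S7 and O4 stand in a ring of five atoms with C6, C5 and C3.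

Where does the geometry come from? The saddle point and the minima on both sides were optimised at B3LYP-D3(BJ)/def2-SVP. At the saddle point the reacting atoms form a ring of five atoms. Every other level in this account is a single point on those structures.

One convention comes before any number: the setting, unless another is named: electronic energy, B3LYP-D3(BJ)/def2-SVP, the gas phase, with a barrier measured from the separated molecules.

How high is the climb to the saddle point, and how far does the number differ from level to level? In the calculation, level after level on the same structures (the saddle point and the minima on both sides, from B3LYP-D3(BJ)/def2-SVP), the barrier in electronic energy above the separated molecules in the gas phase reads 4.6 kcal/mol at B3LYP-D3(BJ)/def2-SVP, 14.5 kcal/mol at B3LYP/6-31G(d), 5.2 kcal/mol at B3LYP-D3(BJ)/6-31G(d), 12.1 kcal/mol at PBE0-D3(BJ)/def2-TZVP, 15.3 kcal/mol at ωB97M-V/def2-TZVP and 12.6 kcal/mol at ωB97X-D/6-311+G(d,p).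

What of the energy between the two sides? The calculation arrives at a reaction energy that comes to -71.4 kcal/mol in electronic energy between the separate, relaxed molecules of the two sides at B3LYP-D3(BJ)/def2-SVP in the gas phase. Next stand a reaction energy that comes to -58.6 kcal/mol in electronic energy between the separate, relaxed molecules of the two sides at B3LYP/6-31G(d)//B3LYP-D3(BJ)/def2-SVP in the gas phase and a reaction energy that comes to -68.8 kcal/mol in electronic energy between the separate, relaxed molecules of the two sides at B3LYP-D3(BJ)/6-31G(d)//B3LYP-D3(BJ)/def2-SVP in the gas phase. The single points also give a reaction energy that comes to -60.5 kcal/mol in electronic energy between the separate, relaxed molecules of the two sides at PBE0-D3(BJ)/def2-TZVP//B3LYP-D3(BJ)/def2-SVP in the gas phase. Then come a reaction energy that comes to -60.1 kcal/mol in electronic energy between the separate, relaxed molecules of the two sides at ωB97M-V/def2-TZVP//B3LYP-D3(BJ)/def2-SVP in the gas phase and a reaction energy that comes to -67.0 kcal/mol in electronic energy between the separate, relaxed molecules of the two sides at ωB97X-D/6-311+G(d,p)//B3LYP-D3(BJ)/def2-SVP in the gas phase.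

How wide is the gap in the barrier between the geometry's own level and each of the others? The two levels that share one basis set come in turn. Set against B3LYP-D3(BJ)/def2-SVP, B3LYP/6-31G(d)//B3LYP-D3(BJ)/def2-SVP raises the barrier, counted from the separated molecules, by 9.9 kcal/mol; both barriers are in electronic energy in the gas phase. Set against B3LYP-D3(BJ)/def2-SVP, B3LYP-D3(BJ)/6-31G(d)//B3LYP-D3(BJ)/def2-SVP moves the barrier, counted from the separated molecules, by 0.6 kcal/mol: the two values count as about the same; both barriers are in electronic energy in the gas phase. The next level has a name of its own. Set against B3LYP-D3(BJ)/def2-SVP, PBE0-D3(BJ)/def2-TZVP//B3LYP-D3(BJ)/def2-SVP raises the barrier, counted from the separated molecules, by 7.5 kcal/mol; both barriers are in electronic energy in the gas phase. Last come the two levels whose names begin with the same Greek letter. Set against B3LYP-D3(BJ)/def2-SVP, ωB97M-V/def2-TZVP//B3LYP-D3(BJ)/def2-SVP raises the barrier, counted from the separated molecules, by 10.7 kcal/mol; both barriers are in electronic energy in the gas phase. Set against B3LYP-D3(BJ)/def2-SVP, ωB97X-D/6-311+G(d,p)//B3LYP-D3(BJ)/def2-SVP raises the barrier, counted from the separated molecules, by 8.0 kcal/mol; both barriers are in electronic energy in the gas phase.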